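`c1cc2c(nnn2CC2CC2)[c:1]([I:2])c1.[Cu:4]<-1([N:3]2C(CCC2)=O)<-[n]2ccccc2-c2[n]1cccc2`

The organic partner is an aryl iodide, a benzotriazole with a cyclopropylmethyl group on a ring nitrogen, and its iodine I2 is bound to C1 of the benzene ring, next to a ring-fusion carbon. The step takes this iodide to a copper complex, and the drawing reads as follows: `c1cc2c(nnn2CC2CC2)[c:1]([I:2])c1.[Cu:4]<-1([N:3]2C(CCC2)=O)<-[n]2ccccc2-c2[n]1cccc2>>[Cu:4]<-1([I:2])([N:3]2CCCC2=O)([c:1]2c3nnn(c3ccc2)CC2CC2)<-[n]2ccccc2-c2[n]1cccc2`

What happens here is the cleavage of an aryl-halogen bond at a neutral copper complex, an oxidative addition. In the starting complex Cu4 carries bipyridine and a deprotonated pyrrolidinone. The nitrogen N3 of that lactam stands next to its carbonyl carbon. As drawn, Cu4-C1 and Cu4-I2 form, and C1-I2 breaks. The triazole ring and the cyclopropylmethyl group are carried along unchanged. The source of geometries and energies is OrbMol v2 (a neural network potential).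

The drawing leaves several matters open. How do the partners lie when the step begins? At the start the two drawn molecules make up one complex. Is the carbon-iodine unit already attached to the metal? The aryl halide is not yet bound to Cu4 at the start, and its approach is part of the climb. Which spin state does the complex take? The complex was treated as a singlet at all three points.

The geometry comes next, beginning with the bond that is cut. How far apart are carbon and iodine along the path? At the saddle point C1-I2 comes to 2.40 Å; it is 2.08 Å in the reactant form and 3.07 Å in the product form. How does the metal take hold of these atoms? Cu4-C1 runs from 2.06 Å in the transition state to 1.90 Å in the product form. Cu4-I2 is 2.53 Å at the transition state and 2.50 Å in the product form. Does the lactam nitrogen stay on the metal? At the transition state Cu4-N3 is 1.97 Å, in the product form 1.89 Å. What happens to the angles around copper? At the saddle point the angle C1-Cu4-I2 is 62°, in the product form 88°. The angle N3-Cu4-C1 moves from 89° at the transition state to 82° in the product form.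

The energies remain to be read. OrbMol v2 was fitted to ωB97M-V/def2-TZVPD; a small network taught at this level on like steps corrected its electronic energies. Zero-point energy is left out of the electronic energies. Barriers count from the starting minimum, in gas-phase electronic energy. The climb to the transition state takes a 26.8 kcal/mol barrier. Only one starting conformer and arrangement of the partners was followed. The step ends 20.8 kcal/mol above its start. The other steps of the cycle were left out. One nitrogen of the chelating ligand is held only loosely by copper once this step has ended.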